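`Clc1ccc([CH:1]=[N+:8]=[N-:4])cc1.C[C:2]#[C:6]c1ccoc1>>C[C:2]1=[C:6](c2ccoc2)[C@H:1](c2ccc(Cl)cc2)[N:8]=[N:4]1`

`CN(C)C(=O)[CH:1]=[N+:8]=[N-:4].C[C:2]#[C:6]c1ccoc1>>CN(C)C(=O)[C@@H:1]1[N:8]=[N:4][C:2](C)=[C:6]1c1ccoc1`

Taken from left to right as drawn, each of the two reactions is a 1,3-dipolar cycloaddition of a diazo compound to an alkyne.

One group is changed from one reaction to the other: on C1 of the diazo compound, the 4-chlorophenyl member carries a 4-chlorophenyl group and the dimethylcarbamoyl member a dimethylcarbamoyl group. The left-hand side of each reaction holds two separate molecules. One is the diazo compound, a chain C1, N8, N4 with a positive formal charge on N8 and a negative one on N4, its C1 bearing one hydrogen and the changed group. The other is the alkyne `C[C:2]#[C:6]c1ccoc1`, common to both members, whose triple bond C6-C2 carries a furan ring on C6 and a methyl group on C2. The right-hand side of each reaction is one neutral molecule with a five-membered ring of C1, N8, N4, C2 and C6. Two bonds are new there: C1-C6 and N4-C2. No bond between two atoms is gone. C1-N8, double on the left, drops to a single bond; C6-C2, triple on the left, is a double bond on the right; the formal charges on N8 and N4 are gone. The changed group sits directly on C1, an atom whose bonds change: on the left on the carbon end of the diazo chain, on the right on the ring carbon between N8 and C6. In the 4-chlorophenyl member a carbon of the benzene ring is bonded to C1, and the chlorine stands on the opposite ring position, further off. In the dimethylcarbamoyl member the carbonyl carbon is bonded to C1, and the oxygen and the amide nitrogen stand one bond beyond it.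

At neither level is a structure relaxed again: reactants and products stand as optimised at B3LYP-D3(BJ)/def2-SVP; right-hand side less left-hand side, taken between the separate, relaxed molecules of the two sides: that is either member's reaction energy; reaction energies are ranked with their signs, the more negative being the lower, and not ranked at 1.0 kcal/mol or less apart; gas phase and electronic energy are common to the four reaction energies. At B3LYP/def2-SVP, -39.5 kcal/mol is computed as the reaction energy of the 4-chlorophenyl member, -40.1 kcal/mol as that of the dimethylcarbamoyl member, 0.6 kcal/mol from each other: no lower member is named. For the reaction energy at B3LYP-D3(BJ)/def2-SVP the calculation returns -49.9 kcal/mol for the 4-chlorophenyl member and -51.0 kcal/mol for the dimethylcarbamoyl member, so that the dimethylcarbamoyl member lies 1.1 kcal/mol lower. Run the dimethylcarbamoyl member's reaction forwards and the 4-chlorophenyl member's backwards, on paper: the energy of that exchange is the dimethylcarbamoyl member's reaction energy less the 4-chlorophenyl member's. The step from B3LYP/def2-SVP to B3LYP-D3(BJ)/def2-SVP changes the reaction energy of the 4-chlorophenyl member by -10.4 kcal/mol and that of the dimethylcarbamoyl member by -10.9 kcal/mol: the difference goes from -0.6 kcal/mol to -1.1 kcal/mol, a change of 0.5 kcal/mol. For 566 counted pairs from 491 reactions of the class, one reaction energy shifts by 6.8 kcal/mol and a pair's difference by 0.8 kcal/mol (median sizes); in eight pairs out of ten the difference changes by 1.6 kcal/mol at most; ranking is possible at B3LYP/def2-SVP for 415 pairs: at B3LYP-D3(BJ)/def2-SVP the ranking comes out the same in 372, opposite in 7, too close to call in 36; the pairs counted for the class include this pair. If a pair is a new one of this class, take the difference at B3LYP-D3(BJ)/def2-SVP to be its value at B3LYP/def2-SVP: within 1.6 kcal/mol of that value eight times out of ten; of the 415 ranked pairs the ranking survives in 372; for a single reaction energy the median shift is 6.8 kcal/mol: at least twice a difference's 0.8 kcal/mol; the counts compare one setting with the other and give no verdict on either level. In this pair the difference changes by 0.5 kcal/mol, within the rule's 1.6 kcal/mol; no ranking can be given at B3LYP/def2-SVP; at B3LYP-D3(BJ)/def2-SVP the dimethylcarbamoyl member is the lower.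

How often such an estimate holds was counted on some computed cases of the class; for further cases it may hold less often.

With the geometries unchanged, a better level, ωB97M-V/def2-TZVP, gives reaction energies of -53.8 kcal/mol for the 4-chlorophenyl member and -51.7 kcal/mol for the dimethylcarbamoyl member. By those values the 4-chlorophenyl member has the lower reaction energy, the reverse of the order found above.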